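`C[CH2:3][C@H:4](O)[NH:7][OH:5]`

C4 of the reactant carries a hydrogen, a hydroxyl group, the ethyl group through its carbon C3, and N7. N7 in turn bears one hydrogen and the hydroxyl oxygen O5. The step as drawn is `C[CH2:3][C@H:4](O)[NH:7][OH:5]>>C[CH2:3][NH:7][CH:4](O)[OH:5]`. C3 moves from C4 to N7 and O5 moves from N7 to C4: C3-N7 and C4-O5 form, while C4-C3 and N7-O5 break. The hydroxyl group already on C4 stays there, so the drawn product has two oxygens on C4 and the ethyl group on N7.

The forecaster reasoned that N7-O5 was the weakest bond present and should loosen ahead of the others. It expected N7 to turn electron-deficient as that bond stretched, and it expected C3 to attach to N7 during the stretch. The hydroxyl group on C4 should ease the departure of C3 by stabilising positive character at C4, and that should delay the arrival of O5. The forecaster concluded that C3-N7 would form before C4-O5. The path would then pass one saddle in two stages, an alkyl shift to nitrogen and then an oxygen shift to carbon. The forecaster argued that a four-bond exchange would demand charge separation at the transition state, and it concluded that the barrier should be high. The forecaster reasoned that the energy released would argue for an early saddle, but it reasoned too that the reorganisation of two migrating groups would pull the saddle back. The forecaster concluded that the transition state would be central.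

In what comes next, energies are given in electronic energy at B3LYP-D3(BJ)/def2-SVP in the gas phase, unless something else is named, and a barrier is counted from the minimum at the reactant end of the path. Here by bond order is meant the Wiberg bond order in the IAO basis.

Where does the transition state lie? The transition state comes at 42% of the stretch of the path in which the bonds change. The blind forecast that the transition state would be central holds: the four forming and breaking bonds have made 46% of their change in bond order at the transition state, on average: by that measure (under 40% early, over 60% late) it is central; where it lies on the way, in per cent of the stretch, is another measure.

Attention goes next to O5 and C3, the two migrating atoms: at 49% of the stretch of the path in which the bonds change the electronic energy at B3LYP-D3(BJ)/def2-SVP in the gas phase is 74.2 kcal/mol above the minimum at the reactant end of the path, with C3-N7 at 2.09 Å (bond order 0.46), C4-O5 at 2.13 Å (0.28), C4-C3 at 2.25 Å (0.16), N7-O5 at 2.09 Å (0.23).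

Do the four bonds change together or one after the other? Along the path C4-C3 and N7-O5 change together. The forecast that N7-O5 would loosen ahead of all the others therefore does not hold. Along the path C3-N7 lags behind C4-C3, and along the path C4-O5 lags behind N7-O5. Turning to the sequence of the two forming bonds, the blind forecast that C3-N7 would change before C4-O5 along the path has the numbers leaning in its favour: they put C3-N7 ahead, though not by enough on every measure for a firm call. The forecast that the path would run in two stages does not hold: the path runs in one stage.

Past the transition state, C4 and O5 are the atoms to follow: at 97% of the stretch of the path in which the bonds change the electronic energy at B3LYP-D3(BJ)/def2-SVP in the gas phase is 11.7 kcal/mol below the minimum at the reactant end of the path, with C3-N7 at 1.60 Å (bond order 0.95), C4-O5 at 1.69 Å (0.81), C4-C3 at 2.44 Å (0.01), N7-O5 at 2.35 Å (0.03). The point at 97% of that stretch is not the path's end: its energy stands 28.5 kcal/mol above the minimum at the product end of the path. The whole step has a reaction energy in electronic energy between the minima at the two ends of the path at B3LYP-D3(BJ)/def2-SVP in the gas phase that comes to -40.2 kcal/mol.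

How high is the barrier? The calculation gives an 83.4 kcal/mol barrier in electronic energy above the minimum at the reactant end of the path at ωB97M-V/def2-TZVP//B3LYP-D3(BJ)/def2-SVP in the gas phase. The path itself carries a 77.0 kcal/mol barrier in electronic energy above the minimum at the reactant end of the path at B3LYP-D3(BJ)/def2-SVP in the gas phase. The blind forecast of 45.0 kcal/mol for the barrier in electronic energy above the minimum at the reactant end of the path at B3LYP-D3(BJ)/def2-SVP in the gas phase was 32.0 kcal/mol too low.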